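On the left stand two small molecules. In the nitrile sulfide `FC(F)(F)[C:2]#[N+:4][S-:8]`, C2 bears a trifluoromethyl group and is triple-bonded to N4, which carries the formal positive charge. N4 is joined to S8, which carries the formal negative charge and has no other neighbour. In the imine `C/[CH:6]=[N:7]/c1ccc(F)cc1`, C6 bears a methyl group and one hydrogen, N7 bears a phenyl ring with one fluorine atom on it, and C6 and N7 are doubly bonded.

The reaction as drawn is `FC(F)(F)[C:2]#[N+:4][S-:8].C/[CH:6]=[N:7]/c1ccc(F)cc1>>C[C@H:6]1[C:2](C(F)(F)F)=[N:4][S:8][N:7]1c1ccc(F)cc1`. The step drawn here, read from left to right, is a 1,3-dipolar cycloaddition of a nitrile sulfide to an imine. This way round is computed here as a rival to the other one; whether partners of these two kinds take it in an experiment is not said here.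

The drawing tells which bonds must change. Two bonds form, C2-C6 and S8-N7. C6-N7 drops to a single bond. C2-N4 is drawn triple on the left and double on the right. The ring of the product holds five atoms: two carbons, two nitrogens and one sulfur. Three of them, C2, N4 and S8, come from the nitrile sulfide, and two, C6 and N7, come from the imine. The trifluoromethyl group stays on C2 and the fluorinated phenyl ring stays on N7. In the product, C6 has four different neighbours: the methyl group, one hydrogen, C2 and N7. S8 is bonded to N4 and N7.

From here on the calculation speaks. Barriers are counted from the complex of the two partners; unless something else is named they are given in electronic energy, in the gas phase, at B3LYP-D3(BJ)/def2-SVP. The charges are IAO charges and the bond orders are of Wiberg's kind, in the IAO basis. In the calculation, the path runs in one stage.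

Take the pair C2 and C6, and the pair S8 and N7: 25% into the stretch of the path in which the bonds change, the electronic energy at B3LYP-D3(BJ)/def2-SVP in the gas phase stands at 12.8 kcal/mol above the complex of the two partners; C2-C6 is 2.17 Å long (bond order 0.27), S8-N7 is 2.81 Å long (0.16).

Where on this path does the transition state lie? The transition state lies at 29% of the stretch of the path in which the bonds change. Reaching that saddle point takes a barrier in electronic energy above the complex of the two partners at B3LYP-D3(BJ)/def2-SVP in the gas phase that comes to 13.0 kcal/mol. Right beside it stands a barrier in electronic energy above the complex of the two partners at ωB97M-V/def2-TZVP//B3LYP-D3(BJ)/def2-SVP in the gas phase that comes to 18.0 kcal/mol.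

How far along are the forming bonds at that saddle point? The two forming bonds have made 29% of their change in bond order at the transition state, on average: by that measure (under 40% early, over 60% late) it is early; where it lies on the way, in per cent of the stretch, is another measure.

Do C2-C6 and S8-N7 change together or one after the other? Along the path S8-N7 lags behind C2-C6. C2-C6 reaches half of its change at 35% of the stretch of the path in which the bonds change. S8-N7 reaches half of its change at 55% of that stretch.

Look again at C2-C6 and S8-N7: 75% into the stretch of the path in which the bonds change, the electronic energy at B3LYP-D3(BJ)/def2-SVP in the gas phase stands at 7.8 kcal/mol below the complex of the two partners; C2-C6 is 1.56 Å long (bond order 0.93), S8-N7 is 2.35 Å long (0.61).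

At 75% of that stretch the path is not yet at its end: the energy there lies 18.1 kcal/mol above the minimum at the product end of the path. The step as a whole has a reaction energy in electronic energy between the minima at the two ends of the path at B3LYP-D3(BJ)/def2-SVP in the gas phase that comes to -25.9 kcal/mol. With the geometries unchanged, a better level, ωB97M-V/def2-TZVP, gives this step a reaction energy of -37.9 kcal/mol.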